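Made and broken, labels first, for `C[CH:3](C)[N+:1](C)(C#N)[O-:2]>>C[CH:3](C)[O:2][N:1](C)C#N`: C3-O2 forms, C3-N1 breaks. The bonds that change in this step: a carbon-oxygen bond forms and a carbon-nitrogen bond breaks; the members of its class, steps that start from one molecule, drawn from a public data set and recomputed here, share this pattern. The sorting looks at the changing bonds and at which of them share an atom, at nothing beyond in the molecule; the members hold up to 10 non-hydrogen atoms.

Now the drawing, for my own later use. The reactant is an amine oxide, neutral overall, with two formal charges on neighbouring atoms: N1 is plus, O2 is minus. N1 has four substituents: C3, a methyl group, the cyano group through its carbon, and O2. O2 is a terminal oxygen, bonded to N1 alone. C3 is the methine carbon of an isopropyl group: it bears two methyl groups and one hydrogen, and its fourth bond goes to N1. The reacting atoms form a chain, with N1 in the middle and C3 and O2 as its two ends; the bond that forms joins those two ends. Both changing bonds share C3. In the product C3 bears O2 in place of N1, O2 links C3 to N1, and both formal charges are gone: N1 is a neutral three-bonded nitrogen.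

In this class one molecule passes through the saddle point; its barriers here are measured from the minimum at the reactant end of the path, at B3LYP-D3(BJ)/def2-SVP, gas phase, on that level's own geometries and harmonic frequencies. The energy that vibrations keep at absolute zero, the zero-point energy, differs between starting point and saddle point: that difference is added to the electronic barrier. In electronic energy the barrier is 41.9 kcal/mol, with zero-point energy 39.9 kcal/mol: this step's correction comes to -2.0 kcal/mol. 137 steps of the class are counted: their median correction is -2.1 kcal/mol, and four of five run from -2.7 kcal/mol to -0.9 kcal/mol; this step's correction lies inside that range. For a further step of the class: its electronic barrier less 2.1 kcal/mol, margin 1.2 kcal/mol: enough in at least four of five counted steps. Tried on this step: 41.9 kcal/mol with 2.1 kcal/mol taken off comes to 39.8 kcal/mol; the calculation gives 39.9 kcal/mol: 0.1 kcal/mol off, inside the margin.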